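Which groups sit on the reacting atoms? In the reaction as drawn, `COC[C@]1(C)C[C@:4]2(C)[N:5]=[N:2][C@H:1]1[N:9]=[N:3]2>>COC[C@]1(C)C[C:4](C)=[N:5][N:2]=[CH:1]1.[N:9]#[N:3]`, C4 bears a methyl group and C1 a hydrogen atom.

As drawn, from left to right, this step is a retro-Diels-Alder loss of dinitrogen from the bicyclic adduct of an azine and an alkene.

What is the reactant? It is a bicycle of eight ring atoms with C1 and C4 as its bridgeheads. Three bridges of two atoms each join them: N2 and N5, N9 and N3, and a pair of carbons. Each of the two nitrogen bridges holds a nitrogen-nitrogen double bond, and each of the three rings of the bicycle has six members.

What stands next to the bridgeheads in the carbon bridge? C1 is bonded to a quaternary carbon that bears a methyl group and a methoxymethyl group. C4 is bonded to a methylene group, and this group is the other end of the carbon bridge. The four nitrogen atoms carry no substituent.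

Which bonds break? Two bonds break, C4-N3 and N9-C1, and these are the two links of one nitrogen bridge to the bicycle. N3 and N9 are then bonded only to each other. N3-N9 rises to a triple bond, which gives the dinitrogen `N#N`.

What is new in the remaining molecule? The product `COC[C@@]1(C)[CH:1]=[N:2][N:5]=[C:4](C)C1` has a single ring of six members. C4-N5 and C1-N2 each rise to a double bond, and N2-N5 drops to a single bond between them. C1 now bears its hydrogen atom on a doubly bonded ring carbon, and C4 bears its methyl group on another. Neither of these two atoms is a stereocentre in the product. The quaternary carbon, with its methyl and methoxymethyl groups, is the one stereocentre that remains.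

B3LYP-D3(BJ)/def2-SVP for energies, geometries and harmonic frequencies alike, an ideal gas at 298.15 K and 1 atm; in this class one molecule passes through the saddle point, and barriers count from the reactant at its lowest located minimum.

A Gibbs free energy of activation adds to the electronic barrier the changes in zero-point energy, thermal enthalpy and, times minus the temperature, entropy.

The barrier goes from 9.8 kcal/mol in electronic energy to 7.7 kcal/mol in free energy: by -2.1 kcal/mol.

One molecule keeps its translation and nearly all its rotation: the entropy term alone comes to -0.5 kcal/mol.

214 reactions counted for the class: a median correction of -2.2 kcal/mol, four in five between -2.4 kcal/mol and -1.9 kcal/mol; here it lies inside that range.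

Among these reactions a correction of -2.2 kcal/mol brought the electronic barrier to the one in free energy, within a margin of 0.3 kcal/mol, in at least four cases in five.

What the median correction gives here, 7.6 kcal/mol, misses the computed 7.7 kcal/mol by 0.1 kcal/mol: inside the margin.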